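Start with the groups, as the reaction is drawn: `[H]/N=[C:2]1\[CH:7]=[C:4](C)[CH2:5]1>>C[C:4]([CH:7]=[C:2]=N)=[CH2:5]`. The steps of its class are taken from two public data sets and computed anew: those in which the same pattern of bonds between the same elements forms, breaks and changes in order. The starting molecule is a four-membered carbon ring, and going round it gives C2, C7, C4 and C5. C2 carries the imine group: a double bond out of the ring to a nitrogen, and that nitrogen bears one hydrogen. C2 itself has no hydrogen. C7, next to it, is a ring carbon with one hydrogen and nothing else on it. C4 carries a methyl group and has no hydrogen of its own. C5 is the methylene of the ring, with two hydrogens, and it is bonded to C4 and to C2. The double bond inside the ring lies between C7 and C4, so C5 is the one ring carbon with single bonds alone.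

Now the bonds. C5-C2, the single bond between the methylene carbon and the imine carbon, breaks. Three further bonds change in order, all of them among the ring carbons. C5-C4 rises to a double bond. C4-C7 drops to a single bond. C2-C7 rises to a double bond. At the saddle point the reacting atoms form a ring of four atoms. The methyl group stays on C4, and the nitrogen keeps its hydrogen and its double bond to C2. The product is an open chain with the ring gone: C2 now bears two double bonds, one to C7 and one to the nitrogen, and C5 is a terminal methylene.

Counted from the minimum at the reactant end of the path: electronic energies, gas phase, geometries from B3LYP-D3(BJ)/def2-SVP throughout. At B3LYP/def2-SVP this step's barrier is 35.8 kcal/mol, at B3LYP-D3(BJ)/def2-SVP 35.3 kcal/mol: a move by -0.5 kcal/mol. The 40 steps of its class computed alike show -0.4 kcal/mol in the median for that change, eight of ten between -0.7 kcal/mol and -0.1 kcal/mol: this step lies inside that span. The barrier at B3LYP/def2-SVP with the class's median added came within 0.3 kcal/mol of the barrier at B3LYP-D3(BJ)/def2-SVP in eight of ten or more of these steps: allow for as much on a next step of the class. This step's own sum, 35.4 kcal/mol, misses its barrier at B3LYP-D3(BJ)/def2-SVP by 0.1 kcal/mol: within the allowance; without the median added the miss is 0.5 kcal/mol; this step is itself among the 40 steps counted.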